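`c1ccc([CH:7]=[N+:4]=[N-:9])cc1.N#CC[C:6]#[CH:2]>>N#CC[C:6]1=[CH:2][N:9]=[N:4][C@H:7]1c1ccccc1`

`c1ccc([CH:7]=[N+:4]=[N-:9])cc1.FC(F)[C:6]#[CH:2]>>FC(F)[C:6]1=[CH:2][N:9]=[N:4][C@H:7]1c1ccccc1`

The two reactions shown share their class: either one, taken from left to right as drawn, is a 1,3-dipolar cycloaddition of a diazo compound to an alkyne.

The cyanomethyl member and the difluoromethyl member differ in one group on C6: a cyanomethyl group in the one, a difluoromethyl group in the other. The left-hand side of each reaction holds two molecules. One, common to both members, is the diazo compound: C7 carries a phenyl group and one hydrogen and is joined to N4, and N9 ends the chain, with a positive formal charge on N4 and a negative one on N9. The other is an alkyne in which C6 is triple-bonded to C2; C2 carries a hydrogen and C6 the group that varies. The right-hand side holds one molecule, with a ring of five atoms: C6, C2, N9, N4 and C7. This ring has two bonds that the left-hand side lacks, C7-C6 and N9-C2. C7-N4 drops to a single bond, and C6-C2, triple on the left-hand side, is double on the right-hand side. The formal charges on N4 and N9 are gone. On both sides the varied group sits directly on C6, an atom whose bonds change: on an alkyne carbon on the left, on a ring carbon on the right. In the cyanomethyl member a methylene carbon joins C6 to the cyano group, whose carbon stands two bonds from C6; in the difluoromethyl member the carbon bonded to C6 carries the two fluorine atoms.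

For both members the reaction energy is taken between the separate, relaxed molecules of the two sides, right-hand side less left-hand side; at neither level is a structure relaxed again: reactants and products stand as optimised at B3LYP-D3(BJ)/def2-SVP; reaction energies are ranked with their signs, the more negative being the lower, and not ranked at 1.0 kcal/mol or less apart; the reaction energies compared are electronic ones, for the gas phase. The cyanomethyl member's reaction energy at B3LYP/def2-SVP amounts to -43.7 kcal/mol, the difluoromethyl member's to -46.9 kcal/mol, so that the difluoromethyl member lies 3.2 kcal/mol lower. At B3LYP-D3(BJ)/def2-SVP the cyanomethyl member shows a reaction energy of -52.0 kcal/mol, the difluoromethyl member one of -54.0 kcal/mol: a difference of 2.0 kcal/mol, and the difluoromethyl member lies lower. The difference, the difluoromethyl member's reaction energy less the cyanomethyl member's, is itself a reaction energy: that of a formal exchange, the difluoromethyl member's reaction run forwards and the cyanomethyl member's run backwards. Putting B3LYP-D3(BJ)/def2-SVP in place of B3LYP/def2-SVP shifts the cyanomethyl member's reaction energy by -8.3 kcal/mol and the difluoromethyl member's by -7.1 kcal/mol; the difference reads -3.2 kcal/mol at B3LYP/def2-SVP and -2.0 kcal/mol at B3LYP-D3(BJ)/def2-SVP and so changes by 1.2 kcal/mol. From 491 reactions of this class 566 pairs were formed and counted: the median sizes are 6.8 kcal/mol for the shift of a reaction energy and 0.8 kcal/mol for the change of a difference; in eight pairs out of ten the change stays at 1.6 kcal/mol or less; of 415 pairs with a lower member at B3LYP/def2-SVP, that member is still the lower at B3LYP-D3(BJ)/def2-SVP in 372, the other one in 7, and the call is too close in 36; this pair is one of the pairs counted for the class. For one more pair from the class, carry the difference at B3LYP/def2-SVP over unchanged; eight times out of ten the difference at B3LYP-D3(BJ)/def2-SVP lies within 1.6 kcal/mol of that; in 372 of the 415 ranked pairs the lower member stays the same; single reaction energies are shifted at least twice as much, 6.8 kcal/mol against 0.8 kcal/mol in the median; the accuracy of either level is not what these counts test. Carried over unchanged, this pair's difference would be off by 1.2 kcal/mol, within the 1.6 kcal/mol allowed; and the difluoromethyl member keeps the lower reaction energy from B3LYP/def2-SVP to B3LYP-D3(BJ)/def2-SVP.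

How often such an estimate holds was counted on some computed cases of the class; for further cases it may hold less often.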